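What did the forecaster have to go on? It had the drawn structures, the list of bonds that change, and the kind of calculation that was to be done. It had no energy, no distance and no bond order from that calculation.

What do the structures themselves say? The starting molecule is `CCOC=O`, with labels `C[CH2:6][O:8][CH:5]=[O:9]`. The formyl carbon C5 carries H5, a double bond to O9 and a single bond to the ester oxygen O8. O8 is joined to C6, which carries H6 and a methyl group. Three molecules leave: `[C-:5]#[O+:9]`, `C[CH:6]=[O:8]` and `[H][H]`. To get there, C5-H5 breaks, C6-H6 breaks and O8-C5 breaks, while H6-H5 forms. The reacting atoms H6, C6, O8, C5 and H5 make a ring of five atoms at the transition state.

How high did the forecaster think the barrier would be? The forecaster reasoned that three strong single bonds are given up while only one strong single bond and two pi bonds are won in return. It reasoned that both hydrogens would have to pass through a geometry where each is partly held by its carbon and partly by the other hydrogen. The methyl group on C6 was expected to help the developing carbonyl carbon only slightly. The forecaster concluded that the step would be very costly.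

What geometry did it picture? The forecaster expected the hydrogen transfer to have gone some way at the saddle point, so that C5-H5 should be clearly stretched. It thought that O8-C5 would be the bond that gives way at the end, and that this bond should therefore be considerably elongated. The forecaster inferred that the transition state would look like the products.

Where do the atoms stand in the calculation? The path starts from a C5-H5 distance of 1.12 Å at the reactant end of the path and an O8-C5 distance of 1.34 Å. At the saddle point the calculation gives lengths of 0.91 Å for H6-H5 and 1.56 Å for C5-H5 and 1.57 Å for C6-H6 and 1.87 Å for O8-C5 at the transition state.

How far have the bonds changed there? One convention is needed here: the bond orders are of Wiberg's kind, in the IAO basis and the charges are IAO charges, at B3LYP-D3(BJ)/def2-SVP. According to the calculation, the four forming and breaking bonds have made 60% of their change in bond order on average at the transition state. As for the three breaking bonds, C5-H5, C6-H6 and O8-C5 are about equally far along at the transition state. The calculation also gives a synchronicity of 0.96 at the transition state, and along the path the bonds change in one stage.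

What does the climb cost? For the energies, barriers are counted from the minimum at the reactant end of the path; unless something else is named they are given in electronic energy, in the gas phase, at M06-2X/def2-TZVP//B3LYP-D3(BJ)/def2-SVP. The calculation gives a 74.2 kcal/mol barrier in electronic energy above the minimum at the reactant end of the path at M06-2X/def2-TZVP//B3LYP-D3(BJ)/def2-SVP in the gas phase.

How does each guess stand against these values? On the energy, the blind forecast of 75.0 kcal/mol for the barrier in electronic energy above the minimum at the reactant end of the path at M06-2X/def2-TZVP//B3LYP-D3(BJ)/def2-SVP in the gas phase came out 0.8 kcal/mol too high, which counts as a hit. On the bond from the formyl carbon to its hydrogen, the blind forecast of 1.45 Å for C5-H5 at the transition state came out 0.11 Å too short, which counts as a hit. On the bond from the ester oxygen to the formyl carbon, the forecast of 1.95 Å for O8-C5 came out 0.08 Å too long, which counts as a hit. On the place of the saddle point along the path, the blind forecast that the transition state would be late holds: the transition state is late.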